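Start with what flanks the reacting atoms in this drawing: `c1cc([N:8]=[C:3]=[N:7]c2ccoc2)co1.C[C:4](=[O:10])[OH:5]>>C[C:4]([O:10]/[C:3]([NH:8]c1ccoc1)=[N:7]\c1ccoc1)=[O:5]`. As drawn, from left to right, this step is an addition of a carboxylic acid to a carbodiimide over a ring of six, giving the O-acylisourea. What sits on C3 in the first molecule, the carbodiimide `[C:3](=[N:8]c1ccoc1)=[N:7]c1ccoc1`? Two nitrogens and nothing else: N7 and N8, each bound to C3 by a double bond. Each of those nitrogens bears a furan ring, bonded through a ring carbon that does not touch the ring oxygen, and neither nitrogen carries a hydrogen. The second molecule is acetic acid, `C[C:4](=[O:10])[OH:5]`. What does its carbon C4 hold? A methyl group, the carbonyl oxygen O10 and the hydroxyl oxygen O5. And where is the acidic hydrogen at the outset? It is H5, on O5. Now, which bonds change on the way to the product `C[C:4](=[O:5])[O:10]/[C:3](=[N:7]\c1ccoc1)[NH:8]c1ccoc1`? O5-H5 breaks, H5 passes to N8, and N8-H5 forms. C3-O10 forms too, and it is the carbonyl oxygen of the acid that bonds to the carbodiimide carbon. N8-C3 drops to a single bond. What becomes of the two oxygens on C4? O10-C4 drops to a single bond, and C4-O5 rises to a double bond. In the product, C3 is bonded to O10, N7 and N8, and N8 bears the former H5 beside its furan ring. Barriers are heights above the separated molecules; the structures are the gas-phase ones throughout, and a solvent model is laid on them in single-point calculations; every barrier here is an electronic energy at B3LYP-D3(BJ)/def2-SVP. This step's barrier is 2.3 kcal/mol in the gas phase and 5.0 kcal/mol in a conductor-like polarizable continuum model of toluene, and the shift is +2.7 kcal/mol. In the class as counted, 31 steps, the shift of the barrier has +2.3 kcal/mol as its median and +1.7 kcal/mol to +2.6 kcal/mol as the span of eight in ten; this step belongs to those counted and lies above that span. Should a further step of the class come up, the class's rule gives that step's barrier in the conductor-like model of toluene as the one in the gas phase plus 2.3 kcal/mol, in most cases within 0.6 kcal/mol (so far does the span reach from its median); that margin is on the change of medium alone. Taking this step as the case, 2.3 kcal/mol plus 2.3 kcal/mol is 4.6 kcal/mol; the calculation in the conductor-like model of toluene gives 5.0 kcal/mol, a distance of 0.4 kcal/mol, inside the margin; had nothing been added, 2.7 kcal/mol would lie between the two; the margin goes by the span's longer side, so a step past the end that lies nearer the median may still be inside it.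

How often such an estimate holds was counted on some computed cases of the class; for further cases it may hold less often.

B3LYP-D3(BJ)/def2-SVP puts this step's gas-phase barrier too low: on the same geometries ωB97M-V/def2-TZVP gives 9.3 kcal/mol.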